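The bonds that have to break in `O=C[C@H]1[C@H](c2ccccc2)[C@@H:5]2[C:6](=O)[O:3][C@H:9]1[CH:1]=[CH:7]2>>O=[C:6]=[O:3].O=C[C@H]1[C@H](c2ccccc2)[CH:5]=[CH:7][CH:1]=[CH:9]1` are C5-C6 and C9-O3. The step drawn here, read from left to right, is a retro-Diels-Alder loss of carbon dioxide from the bicyclic adduct of a 2-pyrone and an alkene. The reactant is a bicyclic compound whose two bridgehead carbons, C5 and C9, each bear one hydrogen. Three bridges of two atoms join them, and any two of these bridges make up a six-membered ring with C5 and C9. One bridge is the cyclic ester: the carbonyl carbon C6 is bonded to C5 and to the ring oxygen O3, and O3 is bonded to C9. Another is the alkene, a double bond between C1 and C7 in which C1 is bonded to C9 and C7 to C5; each of these two carbons bears one hydrogen. The third is a saturated pair of unlabelled carbons: the one bonded to C5 bears a phenyl group, and the one bonded to C9 bears a formyl group. With C5-C6 and C9-O3 gone, C6 and O3 leave as `O=[C:6]=[O:3]`, in which O3-C6 rises to a double bond. The six ring carbons that remain make up the single ring of `O=C[C@@H]1[CH:9]=[CH:1][CH:7]=[CH:5][C@H]1c1ccccc1`: C5-C7 and C1-C9 each rise to a double bond, C7-C1 drops to a single bond, and the chain of C5, C7, C1 and C9 is now a conjugated diene with one hydrogen on each of its four carbons. Electronic energies in the gas phase, barriers from the reactant at its lowest located minimum; both levels on geometries from B3LYP-D3(BJ)/def2-SVP. The barrier of this step: 40.0 kcal/mol at M06-2X/def2-TZVP; 39.2 kcal/mol at ωB97M-V/def2-TZVP; the move, -0.8 kcal/mol. In its class, 244 steps computed alike, the same change comes to -0.5 kcal/mol in the median and to between -0.7 kcal/mol and -0.2 kcal/mol in eight of ten: this step lies under the lower end of that span. Take the barrier at M06-2X/def2-TZVP of a next step computed alike and add the median of its class; the barrier at ωB97M-V/def2-TZVP should lie within 0.3 kcal/mol of that: eight of ten or more of the counted steps lay inside. Left as it stands, this step's 40.0 kcal/mol at M06-2X/def2-TZVP lies 0.8 kcal/mol from its barrier at ωB97M-V/def2-TZVP; once the median is added the distance is 0.3 kcal/mol (the sum: 39.5 kcal/mol): within the allowance; that allowance is the span's longer side from the median: a step can lie beyond the end nearer the median and within the allowance. This step is itself among the 244 steps counted.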